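`CC(=O)N(C)C[CH2:8][C:5](=O)[CH:2]=[N+:6]=[N-:9]`

One bond has to be made, C8-C2, and two have to be broken, C8-C5 and C2-N6, in the step drawn as `CC(=O)N(C)C[CH2:8][C:5](=O)[CH:2]=[N+:6]=[N-:9]>>CC(=O)N(C)C[CH2:8][CH:2]=[C:5]=O.[N:6]#[N:9]`. The step drawn here, read from left to right, is a Wolff rearrangement. The reactant is a diazo ketone with an acetamide nitrogen at the end of its chain. In it, the carbonyl carbon C5 bears oxygen, the methylene carbon C8 and the diazo carbon C2. C2 carries one hydrogen and is bonded to N6, which has the formal positive charge, and the terminal N9 has the formal negative charge. C8 is linked through another methylene group to the amide nitrogen, which also bears a methyl group and an acetyl group. Two molecules stand on the product side. One is a ketene: C8, with its chain, has passed from C5 to C2, and C5-C2 rises to a double bond, with oxygen as the one other neighbour of C5. The other is dinitrogen, which holds N6 and N9 with no bond to carbon and no formal charges; N6-N9 is drawn double in the reactant and triple here. Electronic energies in the gas phase are used throughout; reaction energies are differences between the separate, relaxed molecules of the two sides; the geometries come from B3LYP-D3(BJ)/def2-SVP and stay the same at both levels. This step's reaction energy is -29.9 kcal/mol at M06-2X/def2-TZVP and -31.1 kcal/mol at ωB97M-V/def2-TZVP; that is a shift of -1.2 kcal/mol. Among the 110 steps counted for this class, the same change of level shifts the reaction energy by -1.4 kcal/mol in the median, by -1.6 kcal/mol to -1.2 kcal/mol in eight of ten; this step, one of those counted, lies at the upper end of that span. With a further step of this class in hand, the estimate of the reaction energy at ωB97M-V/def2-TZVP is the value at M06-2X/def2-TZVP less 1.4 kcal/mol, usually to within 0.2 kcal/mol, that span's farthest reach from its median; that margin is on the change of level alone. For this step the rule yields -29.9 kcal/mol less 1.4 kcal/mol, that is -31.3 kcal/mol, against -31.1 kcal/mol at ωB97M-V/def2-TZVP, 0.2 kcal/mol away, inside the margin; if the 1.4 kcal/mol is left out, the gap comes to 1.2 kcal/mol.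

How often such an estimate holds was counted on some computed cases of the class; for further cases it may hold less often.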